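The ring in which the bonds change is the one that six reacting atoms form at the saddle point of the step `Cl[C:8]1=[CH:3]CC[CH:7]=[CH:2]1.O=C(C(F)(F)F)[CH:5]=[CH2:6]>>O=C(C(F)(F)F)[C@H:5]1[C@H:7]2CC[C@H:3]([C:8](Cl)=[CH:2]2)[CH2:6]1`. As drawn, from left to right, this step is a Diels-Alder reaction. In the drawing of `Cl[C:8]1=[CH:3]CC[CH:7]=[CH:2]1`, the chlorine stands on C8, and C8-C2 links the two double bonds, one between C3 and C8, the other between C2 and C7. In `[CH2:6]=[CH:5]C(=O)C(F)(F)F`, the trifluoroacetyl group stands on C5, and C6 is the methylene end of the double bond. Two bonds form, C3-C6 and C7-C5. C3-C8, C2-C7 and C6-C5 each drop to a single bond, and C8-C2 rises to a double bond. The saddle point has the exo shape and is s-cis at the carbonyl group on C5.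

The saddle point and the minima on both sides were optimised at B3LYP-D3(BJ)/def2-SVP, and each further level is a single point on those structures. What barrier does each level give for this step, and what reaction energy? In what follows, read every energy as electronic energy at B3LYP-D3(BJ)/def2-SVP in the gas phase unless the sentence names something else, and every barrier as measured from the separated molecules.

For the level of the optimisation, the calculation arrives at a 3.5 kcal/mol barrier in electronic energy above the separated molecules at B3LYP-D3(BJ)/def2-SVP in the gas phase. Beside it stands a reaction energy in electronic energy between the separate, relaxed molecules of the two sides at B3LYP-D3(BJ)/def2-SVP in the gas phase that comes to -38.9 kcal/mol.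

The next single point changes the basis set. It yields a 3.6 kcal/mol barrier in electronic energy above the separated molecules at B3LYP-D3(BJ)/6-31G(d)//B3LYP-D3(BJ)/def2-SVP in the gas phase. For the two sides of the step, this single point returns a reaction energy in electronic energy between the separate, relaxed molecules of the two sides at B3LYP-D3(BJ)/6-31G(d)//B3LYP-D3(BJ)/def2-SVP in the gas phase that comes to -38.6 kcal/mol. Set against B3LYP-D3(BJ)/def2-SVP, B3LYP-D3(BJ)/6-31G(d)//B3LYP-D3(BJ)/def2-SVP moves the barrier, counted from the separated molecules, by 0.1 kcal/mol, which counts as about the same, both in electronic energy in the gas phase.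

The remaining single point keeps that basis set and changes the functional. Here the computed result is an 8.6 kcal/mol barrier in electronic energy above the separated molecules at M06-2X/6-31G(d)//B3LYP-D3(BJ)/def2-SVP in the gas phase. With it comes a reaction energy in electronic energy between the separate, relaxed molecules of the two sides at M06-2X/6-31G(d)//B3LYP-D3(BJ)/def2-SVP in the gas phase that comes to -44.2 kcal/mol. Set against B3LYP-D3(BJ)/def2-SVP, M06-2X/6-31G(d)//B3LYP-D3(BJ)/def2-SVP raises the barrier, counted from the separated molecules, by 5.1 kcal/mol, both in electronic energy in the gas phase.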